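`CCC[C:1]1=[CH:9][C@:7]2(C)[N:8]=[N:3][C@H:11]1[N:2]=[N:10]2`

The methyl group sits on bridgehead C7 and a hydrogen on bridgehead C11, while the propyl group sits on C1, the ring carbon joined to C11. Three bridges of two atoms each span C7 and C11: C9 and C1, N8 and N3, N10 and N2, each pair drawn with a double bond. The step is drawn as `CCC[C:1]1=[CH:9][C@:7]2(C)[N:8]=[N:3][C@H:11]1[N:2]=[N:10]2>>CCC[c:1]1[cH:11][n:3][n:8][c:7](C)[cH:9]1.[N:2]#[N:10]`. The step drawn here, read from left to right, is a retro-Diels-Alder loss of dinitrogen from the bicyclic adduct of an azine and an alkyne. As drawn, C7-N10 and N2-C11 break, and N2 and N10 leave as dinitrogen. The six atoms C1, C9, C7, N8, N3 and C11 remain in one ring, which the product shows with aromatic bonds and with the methyl and propyl groups still in place.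

From the structures one would expect a single concerted event in which both bridge bonds break. The departing nitrogen bridge should be a weak, high-energy unit, while the triple bond of dinitrogen should be exceptionally strong. The forecaster reasoned that the ring would gain aromatic stabilisation. It concluded that the step should run strongly downhill. The forecaster expected an early transition state. It reasoned that the six ring electrons would assemble as the bridge left, and that this would ease the loss of the bridge.

The setting, unless another is named: electronic energy, ωB97M-V/def2-TZVP//B3LYP-D3(BJ)/def2-SVP, the gas phase, with a barrier measured from the reactant at its lowest located minimum. How high is the climb to the saddle point? The calculation finds a 2.1 kcal/mol barrier at ωB97M-V/def2-TZVP//B3LYP-D3(BJ)/def2-SVP in the gas phase, in electronic energy, above the reactant at its lowest located minimum. The blind forecast of 12.0 kcal/mol for the barrier in electronic energy above the reactant at its lowest located minimum at ωB97M-V/def2-TZVP//B3LYP-D3(BJ)/def2-SVP in the gas phase came out 9.9 kcal/mol too high. The count can also start from the minimum at the reactant end of the path, which yields a 2.1 kcal/mol barrier at ωB97M-V/def2-TZVP//B3LYP-D3(BJ)/def2-SVP in the gas phase, in electronic energy, above the minimum at the reactant end of the path.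

Turning to the level of theory, the barrier in electronic energy above the reactant at its lowest located minimum in the gas phase, always with the saddle point and the minima on both sides as optimised at B3LYP-D3(BJ)/def2-SVP, comes to 1.2 kcal/mol at B3LYP-D3(BJ)/def2-SVP, 1.1 kcal/mol at B3LYP-D3(BJ)/6-31G(d), 1.9 kcal/mol at M06-2X/6-31G(d), 1.7 kcal/mol at M06-2X/def2-TZVP and 2.1 kcal/mol at ωB97M-V/def2-TZVP. Each of the next comparisons is made against the level of the geometry itself. With B3LYP-D3(BJ)/def2-SVP as the reference, B3LYP-D3(BJ)/6-31G(d)//B3LYP-D3(BJ)/def2-SVP moves the barrier, counted from the reactant at its lowest located minimum, by no more than 0.1 kcal/mol, in electronic energy in the gas phase: the two values count as about the same. Likewise, with B3LYP-D3(BJ)/def2-SVP as the reference, M06-2X/6-31G(d)//B3LYP-D3(BJ)/def2-SVP moves the barrier, counted from the reactant at its lowest located minimum, by no more than 0.7 kcal/mol, in electronic energy in the gas phase: the two values count as about the same. In the same way, with B3LYP-D3(BJ)/def2-SVP as the reference, M06-2X/def2-TZVP//B3LYP-D3(BJ)/def2-SVP moves the barrier, counted from the reactant at its lowest located minimum, by no more than 0.5 kcal/mol, in electronic energy in the gas phase: the two values count as about the same.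

Continuum treatments of two solvents come last, each through two models. For the first solvent, at B3LYP-D3(BJ)/def2-SVP, in electronic energy, a conductor-like polarizable continuum model of acetonitrile in place of the gas phase moves the barrier, counted from the reactant at its lowest located minimum, by 0.1 kcal/mol: the two values count as about the same. Its second model adds this: at B3LYP-D3(BJ)/def2-SVP, in electronic energy, the SMD (solvation model based on density) continuum model of acetonitrile in place of the gas phase moves the barrier, counted from the reactant at its lowest located minimum, by 0.2 kcal/mol: the two values count as about the same. For the other solvent, at B3LYP-D3(BJ)/def2-SVP, in electronic energy, a conductor-like polarizable continuum model of toluene in place of the gas phase moves the barrier, counted from the reactant at its lowest located minimum, by 0.1 kcal/mol: the two values count as about the same. Its second model completes the set: at B3LYP-D3(BJ)/def2-SVP, in electronic energy, the SMD (solvation model based on density) continuum model of toluene in place of the gas phase moves the barrier, counted from the reactant at its lowest located minimum, by 0.0 kcal/mol: the two values count as about the same.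

What remains is where the step leads. The step ends with a reaction energy of -63.1 kcal/mol at ωB97M-V/def2-TZVP//B3LYP-D3(BJ)/def2-SVP in the gas phase, in electronic energy, between the minima at the two ends of the path. The calculation also yields a reaction energy of -62.3 kcal/mol at B3LYP-D3(BJ)/def2-SVP in the gas phase, in electronic energy, between the minima at the two ends of the path. The two sides have a reaction energy of -60.8 kcal/mol at ωB97M-V/def2-TZVP//B3LYP-D3(BJ)/def2-SVP in the gas phase, in electronic energy, between the separate, relaxed molecules of the two sides. The blind forecast of -68.0 kcal/mol for the reaction energy in electronic energy between the separate, relaxed molecules of the two sides at ωB97M-V/def2-TZVP//B3LYP-D3(BJ)/def2-SVP in the gas phase came out 7.2 kcal/mol too low.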